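The bonds to be made and broken are named by the atom labels of the reaction as drawn, `Cl[C:9]#[N+:2][O-:6].CO[C:8]1=[CH:7]CCC1=O>>CO[C@@:8]12C(=O)CC[C@@H:7]1[C:9](Cl)=[N:2][O:6]2`. The step drawn here, read from left to right, is a 1,3-dipolar cycloaddition of a nitrile oxide to an alkene. Two bonds have to form, C9-C7 and O6-C8, and no bond breaks outright. The nitrile oxide is a chain of three atoms with chlorine at one end: C9 carries the chlorine and is joined by a triple bond to N2, which carries a formal positive charge, and N2 is bonded to O6, which carries a formal negative charge. The alkene is a five-membered carbocycle that also holds a ketone group. Its double bond runs between the ring atoms C7 and C8. C8 bears a methoxy group and is bonded directly to the ketone carbon; C7 bears one hydrogen and is bonded to a ring methylene, and two methylene groups link it to the ketone carbon. The new bond C9-C7 joins the chlorine-bearing carbon to the alkene carbon with the hydrogen, and the new bond O6-C8 joins the oxygen to the alkene carbon with the methoxy group. C9-N2 drops to a double bond, and C7-C8 drops to a single bond. O6-N2 is drawn as a single bond on both sides. At the saddle point the reacting atoms form a ring of five atoms. The product is bicyclic: a new five-membered ring of O6, C8, C7, C9 and N2 shares C7-C8 with the carbocycle, C8 now bears both the methoxy group and O6, C7 bears C9 beside its hydrogen, and C9 keeps its chlorine. Both barriers are electronic energies in the gas phase, counted from the complex of the two partners, on geometries from B3LYP-D3(BJ)/def2-SVP. From the separated molecules this step's barrier at M06-2X/def2-TZVP reads 10.2 kcal/mol; they first bind to a complex 1.9 kcal/mol below them, and from that complex the barriers here are counted. 12.1 kcal/mol at M06-2X/def2-TZVP, 10.0 kcal/mol at ωB97M-V/def2-TZVP: this step's barrier moves by -2.1 kcal/mol between the two. That move has a median of -2.7 kcal/mol in its class (1,474 steps computed alike) and runs from -3.3 kcal/mol to -1.8 kcal/mol in eight of ten: this step lies inside that span. What to allow for on a next step of this class computed alike: 0.9 kcal/mol around the barrier at M06-2X/def2-TZVP with the class's median added, as in eight of ten or more of these steps. For this step too the sum came within the allowance: 9.4 kcal/mol, 0.6 kcal/mol from its barrier at ωB97M-V/def2-TZVP; without the median added the miss is 2.1 kcal/mol; this step is one of the 1,474 steps counted.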